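Trace the reaction `Fc1cccc(/[CH:2]=[S+:8]/[O-:6])c1.FC(F)(F)[C:1]#[CH:3]>>Fc1cccc([C@@H:2]2[S:8][O:6][C:1](C(F)(F)F)=[CH:3]2)c1` along its path, and state where the transition state lies and how high the barrier is.

The bonds to make are C2-C3 and O6-C1, and the drawing marks none for outright breaking. C2-C3 is a new bond between the carbon that carries the fluorinated benzene ring and the alkyne carbon that carries the hydrogen. O6-C1 is a new bond between the oxygen and the alkyne carbon that carries the trifluoromethyl group. In the drawing, C2-S8 drops to a single bond, and C3-C1 goes from a triple bond to a double bond. O6 and S8 are joined by a single line on both sides, with a positive formal charge on S8 and a negative one on O6 in `[O-]/[S+]=C/c1cccc(F)c1` and none in the product.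

The step drawn here, read from left to right, is a 1,3-dipolar cycloaddition of a sulfine (a thiocarbonyl oxide) to an alkyne.

The product `Fc1cccc([C@H:2]2[CH:3]=[C:1](C(F)(F)F)[O:6][S:8]2)c1` holds a five-membered ring of one sulfur, one oxygen and three carbon atoms. Read around that ring, the atoms run S8, O6, C1, C3, C2 and back to S8. C2 ends with four different neighbours: its hydrogen, the benzene ring, S8 and C3. C3 keeps its hydrogen, and C1 keeps the trifluoromethyl group.

Two conventions hold from here on. Barriers are counted from the complex of the two partners; unless something else is named they are given in electronic energy, in the gas phase, at B3LYP-D3(BJ)/def2-SVP. By bond order is meant the Wiberg bond order in the IAO basis.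

Look at the pairs C2 with C3 and O6 with C1. 2% into the stretch of the path in which the bonds change, the electronic energy at B3LYP-D3(BJ)/def2-SVP in the gas phase stands at 6.0 kcal/mol above the complex of the two partners; C2-C3 is 2.63 Å long (bond order 0.06), O6-C1 is 2.49 Å long (0.07).

Where does the transition state lie? The transition state comes at 39% of the stretch of the path in which the bonds change, and judged by how far the bond changes have come, the transition state is early. How long are C2-C3 and O6-C1 at the transition state? 39% into the stretch of the path in which the bonds change, the electronic energy at B3LYP-D3(BJ)/def2-SVP in the gas phase stands at 13.0 kcal/mol above the complex of the two partners; C2-C3 is 2.25 Å long (bond order 0.32), O6-C1 is 2.10 Å long (0.30).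

How high is the barrier? The calculation gives a 13.0 kcal/mol barrier in electronic energy above the complex of the two partners at B3LYP-D3(BJ)/def2-SVP in the gas phase. Beside it stands a 19.8 kcal/mol barrier in electronic energy above the complex of the two partners at ωB97M-V/def2-TZVP//B3LYP-D3(BJ)/def2-SVP in the gas phase.

The path has a single stage. Now look at C2-C3 and O6-C1 once more. 74% into the stretch of the path in which the bonds change, the electronic energy at B3LYP-D3(BJ)/def2-SVP in the gas phase stands at 12.8 kcal/mol below the complex of the two partners; C2-C3 is 1.86 Å long (bond order 0.82), O6-C1 is 1.68 Å long (0.81). At 74% of that stretch the path is not yet at its end: the energy there lies 48.4 kcal/mol above the minimum at the product end of the path. The step has a reaction energy in electronic energy between the minima at the two ends of the path at B3LYP-D3(BJ)/def2-SVP in the gas phase that comes to -61.2 kcal/mol. A basis as small as def2-SVP describes oxidised sulfur poorly. With the geometries unchanged, a better level, ωB97M-V/def2-TZVP, gives this step a reaction energy of -53.7 kcal/mol.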